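In `COC(OC)/[C:9](=[C:4](\C)[CH-:1][N+:3]#[C:5]C)[CH3:2]>>COC(OC)[C:9](/[C:4](C)=[CH:1]\[N:3]=[CH:5]\C)=[CH2:2]` one bond has to break, H2-C2, and one has to form, H2-C5. As drawn, from left to right, this step is a [1,6] shift of hydrogen from a methyl group, cis to the dipole on the far carbon of the vinyl group, to the nitrile carbon of a C-vinyl nitrile ylide, giving a 2-azatriene.

What else changes along the way? C2 is a methyl carbon on C9, and C9 also carries a carbon with two methoxy groups. C9 is double-bonded to C4, which holds a methyl group and C1. C1 is bonded to N3, and N3 is triple-bonded to C5, which holds its own methyl group. The reactant is drawn with a positive charge on N3 and a negative charge on C1; the product is drawn with neither. So the hydrogen passes from one end of the chain C2, C9, C4, C1, N3, C5 to the other. In the product as drawn, C2-C9 rises to a double bond, C4-C1 rises to a double bond and C9-C4 drops to a single bond, while the carbon-nitrogen triple bond of the reactant stands as a double bond.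

How high is the barrier to this passage of H2? The saddle point and the minima on both sides were optimised at B3LYP-D3(BJ)/def2-SVP, and every other level here is a single point on those geometries. The level is B3LYP-D3(BJ)/def2-SVP in the gas phase, the energies are given in electronic energy and a barrier is counted from the reactant at its lowest located minimum, unless something else is named. For the hydrogen on its way between the two carbons, the calculation finds a barrier of 9.8 kcal/mol in electronic energy above the reactant at its lowest located minimum at B3LYP-D3(BJ)/def2-SVP in the gas phase.

What does the same saddle point come to at the other levels? On those geometries, one single point gives a barrier of 9.5 kcal/mol in electronic energy above the reactant at its lowest located minimum at PBE0-D3(BJ)/def2-TZVP//B3LYP-D3(BJ)/def2-SVP in the gas phase. A second single point stands at a barrier of 12.5 kcal/mol in electronic energy above the reactant at its lowest located minimum at ωB97M-V/def2-TZVP//B3LYP-D3(BJ)/def2-SVP in the gas phase. Next comes a barrier of 11.0 kcal/mol in electronic energy above the reactant at its lowest located minimum at ωB97X-D/6-311+G(d,p)//B3LYP-D3(BJ)/def2-SVP in the gas phase. The remaining single point yields a barrier of 11.9 kcal/mol in electronic energy above the reactant at its lowest located minimum at ωB97X-D/def2-TZVP//B3LYP-D3(BJ)/def2-SVP in the gas phase.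

And how far apart in energy are the two ends of the step at each level? The reactant is `CC#[N+][CH-]/C(C)=C(\C)C(OC)OC` and the product is `C=C(/C(C)=C\N=C\C)C(OC)OC`. The step has a reaction energy that comes to -23.3 kcal/mol in electronic energy between the reactant and the product, each at its lowest located minimum at B3LYP-D3(BJ)/def2-SVP in the gas phase. The single points on the same structures give a reaction energy that comes to -23.9 kcal/mol in electronic energy between the reactant and the product, each at its lowest located minimum at PBE0-D3(BJ)/def2-TZVP//B3LYP-D3(BJ)/def2-SVP in the gas phase and a reaction energy that comes to -28.8 kcal/mol in electronic energy between the reactant and the product, each at its lowest located minimum at ωB97M-V/def2-TZVP//B3LYP-D3(BJ)/def2-SVP in the gas phase. The two remaining ones give a reaction energy that comes to -27.1 kcal/mol in electronic energy between the reactant and the product, each at its lowest located minimum at ωB97X-D/6-311+G(d,p)//B3LYP-D3(BJ)/def2-SVP in the gas phase and a reaction energy that comes to -26.4 kcal/mol in electronic energy between the reactant and the product, each at its lowest located minimum at ωB97X-D/def2-TZVP//B3LYP-D3(BJ)/def2-SVP in the gas phase.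

How large is each shift of the barrier against the level at which the geometries were optimised? Taking the single points in the same order, going from B3LYP-D3(BJ)/def2-SVP to PBE0-D3(BJ)/def2-TZVP//B3LYP-D3(BJ)/def2-SVP, in electronic energy in the gas phase, moves the barrier, counted from the reactant at its lowest located minimum, by 0.3 kcal/mol: the two values count as about the same. For the second single point, going from B3LYP-D3(BJ)/def2-SVP to ωB97M-V/def2-TZVP//B3LYP-D3(BJ)/def2-SVP, in electronic energy in the gas phase, raises the barrier, counted from the reactant at its lowest located minimum, by 2.7 kcal/mol. For the third, going from B3LYP-D3(BJ)/def2-SVP to ωB97X-D/6-311+G(d,p)//B3LYP-D3(BJ)/def2-SVP, in electronic energy in the gas phase, raises the barrier, counted from the reactant at its lowest located minimum, by 1.2 kcal/mol. For the fourth, going from B3LYP-D3(BJ)/def2-SVP to ωB97X-D/def2-TZVP//B3LYP-D3(BJ)/def2-SVP, in electronic energy in the gas phase, raises the barrier, counted from the reactant at its lowest located minimum, by 2.1 kcal/mol.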